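I have to make two new bonds in `[cH:5]1[cH:7][n:4][n:1][cH:6][n:10]1.CC(=O)N(C)[CH:11]=[CH2:3]>>CC(=O)N(C)[C@H:11]1[C@H:6]2[N:1]=[N:4][C@H:7]([CH:5]=[N:10]2)[CH2:3]1`: C7-C3 and C6-C11. No bond breaks as drawn.

As drawn, from left to right, this step is a Diels-Alder reaction of an azine with an alkene or allene.

I read the ring. C7 and C6 are ring atoms joined through N4 and N1 on one side and through C5 and N10 on the other. The alkene brings C3, a methylene end, and C11, which carries the amide nitrogen. C3-C11 drops to a single bond. N4-N1 rises to a double bond. C5-N10 rises to a double bond. In the product, C7 and C6 are linked by three bridges: N4 and N1, C5 and N10, C3 and C11.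

That settles the structures. Now the energy. How high is the saddle point between these two ends? And which number do I mean when I say the barrier? One saddle point can carry several numbers, all correct, so I take them one kind at a time.

I fix the convention now: the level is ωB97M-V/def2-TZVP//B3LYP-D3(BJ)/def2-SVP in the gas phase, the energies are given in electronic energy and a barrier is counted from the separated molecules, unless something else is named. I start from the bare number, and the calculation gives a 22.0 kcal/mol barrier at ωB97M-V/def2-TZVP//B3LYP-D3(BJ)/def2-SVP in the gas phase, in electronic energy, above the separated molecules.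

Zero-point energy is my next stop. With it I get a 23.5 kcal/mol barrier at ωB97M-V/def2-TZVP//B3LYP-D3(BJ)/def2-SVP in the gas phase, in electronic energy with zero-point energy, above the separated molecules. Enthalpy comes next, and I note a 22.8 kcal/mol barrier at ωB97M-V/def2-TZVP//B3LYP-D3(BJ)/def2-SVP in the gas phase, in enthalpy, above the separated molecules. Then I move to free energy. The harmonic treatment gives a 36.7 kcal/mol barrier at ωB97M-V/def2-TZVP//B3LYP-D3(BJ)/def2-SVP in the gas phase, in free energy (harmonic, 1 atm), above the separated molecules.

Now the soft vibrations. The treatment of low modes after Grimme gives each vibration an entropy between that of a harmonic oscillator and that of a free rotor, and the softer the vibration, the closer to the rotor, while zero-point energy and enthalpy stay harmonic. Applying it, I get a 37.3 kcal/mol barrier at ωB97M-V/def2-TZVP//B3LYP-D3(BJ)/def2-SVP in the gas phase, in free energy (low modes after Grimme, 1 atm), above the separated molecules.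

The standard state is the last thing I change. The harmonic treatment now gives a 34.8 kcal/mol barrier at ωB97M-V/def2-TZVP//B3LYP-D3(BJ)/def2-SVP in the gas phase, in free energy (harmonic, 1 M), above the separated molecules. With the low modes after Grimme, I arrive at a 35.5 kcal/mol barrier at ωB97M-V/def2-TZVP//B3LYP-D3(BJ)/def2-SVP in the gas phase, in free energy (low modes after Grimme, 1 M), above the separated molecules.

Where does the step lead? I find a reaction energy of -0.1 kcal/mol at B3LYP-D3(BJ)/def2-SVP in the gas phase, in electronic energy, between the minima at the two ends of the path. The path ends with a reaction energy of -5.8 kcal/mol at ωB97M-V/def2-TZVP//B3LYP-D3(BJ)/def2-SVP in the gas phase, in electronic energy, between the minima at the two ends of the path.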